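When `[CH:7]#[N+:1][NH-:4]` meets `CC(C)(C)O/[CH:6]=[CH:3]/C`, which end of the first molecule bonds to which carbon of the second?

Start with the bonds, before any energy. Two bonds have to form, one from C7 and one from N4. No bond is drawn as breaking: C6-C3 drops to a single bond, and C7-N1, triple as drawn, is a double bond in the product. Now read the partners. C7 is the end carbon with one hydrogen, N1 stands in the middle with a formal positive charge, and N4 is the other end, with one hydrogen and a formal negative charge. On the alkene, C6 carries the tert-butoxy oxygen and C3 carries the methyl group.

The fork lies in the pairing of these four atoms. On the tert-butoxy-bearing carbon at carbon path, C7-C6 forms and N4-C3 forms: `[CH:7]#[N+:1][NH-:4].CC(C)(C)O/[CH:6]=[CH:3]/C>>CC(C)(C)O[C@@H:6]1[CH:7]=[N:1][NH:4][C@H:3]1C`. Walk round the new ring of `C[C@@H:3]1[NH:4][N:1]=[CH:7][C@H:6]1OC(C)(C)C`: C6, C7, N1, N4, C3 and back to C6. On the tert-butoxy-bearing carbon at nitrogen path, C7-C3 forms and N4-C6 forms: `[CH:7]#[N+:1][NH-:4].CC(C)(C)O/[CH:6]=[CH:3]/C>>CC(C)(C)O[C@@H:6]1[NH:4][N:1]=[CH:7][C@H:3]1C`. The ring of `C[C@@H:3]1[CH:7]=[N:1][NH:4][C@H:6]1OC(C)(C)C` runs C6, N4, N1, C7, C3 and back to C6, with C6 now bonded to both oxygen and nitrogen. Either product has a ring of five atoms, and the two are isomers of each other.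

What is open? How far have the new bonds come at each transition state? How high is each barrier? What differs between the two transition states, atom by atom?

For the bonds and atoms, the bond orders are of Wiberg's kind, in the IAO basis and the charges are IAO charges, at B3LYP-D3(BJ)/def2-SVP. Begin with C7-C6 and N4-C3. The two forming bonds have made 27% of their change in bond order on average at the transition state of the tert-butoxy-bearing carbon at carbon path. How do these two bonds stand against each other? C7-C6 and N4-C3 are about equally far along at the transition state of the tert-butoxy-bearing carbon at carbon path. Now take C7-C3 and N4-C6. The two forming bonds have made 21% of their change in bond order on average at the transition state of the tert-butoxy-bearing carbon at nitrogen path. Which of this pair has come further? C7-C3 is further along than N4-C6 at the transition state of the tert-butoxy-bearing carbon at nitrogen path. In both paths the reacting atoms form a ring of five atoms at the transition state. And where do these saddle points stand along their paths? The transition state is early in both paths.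

Now the energies. The setting, unless another is named: electronic energy, ωB97M-V/def2-TZVP//B3LYP-D3(BJ)/def2-SVP, the gas phase, with a barrier measured from the separated molecules. With that settled, the calculation has this for the two barriers: from the tert-butoxy-bearing carbon at carbon path to the tert-butoxy-bearing carbon at nitrogen path the barrier in electronic energy above the separated molecules at ωB97M-V/def2-TZVP//B3LYP-D3(BJ)/def2-SVP in the gas phase goes down by 3.4 kcal/mol, from 11.6 kcal/mol to 8.2 kcal/mol. Between the two, the tert-butoxy-bearing carbon at nitrogen path is favoured over the tert-butoxy-bearing carbon at carbon path, of the paths computed. A second pair of barriers stands beside these: the barrier in electronic energy above the separated molecules at B3LYP-D3(BJ)/def2-SVP in the gas phase on the tert-butoxy-bearing carbon at nitrogen path, 4.1 kcal/mol, is lower than that on the tert-butoxy-bearing carbon at carbon path, 8.3 kcal/mol. And what of the products at the end of each path? The reaction energy in electronic energy between the separate, relaxed molecules of the two sides at ωB97M-V/def2-TZVP//B3LYP-D3(BJ)/def2-SVP in the gas phase on the tert-butoxy-bearing carbon at carbon path, -66.1 kcal/mol, is higher than that on the tert-butoxy-bearing carbon at nitrogen path, -70.3 kcal/mol.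

What differs at the saddle points themselves? Take the balance between the two new bonds: the synchronicity at the transition state of the tert-butoxy-bearing carbon at nitrogen path, 0.62, is smaller than that at the transition state of the tert-butoxy-bearing carbon at carbon path, 0.95. Next, the atoms, beginning at the carbon end of the first molecule, where the charge on C7 at the transition state of the tert-butoxy-bearing carbon at carbon path, -0.17 e, and that at the transition state of the tert-butoxy-bearing carbon at nitrogen path, -0.16 e, are about the same. On the alkene carbons, the calculation has 0.05 e on C6 at the transition state of the tert-butoxy-bearing carbon at carbon path and -0.15 e on C3. The other saddle point has 0.09 e on C6 at the transition state of the tert-butoxy-bearing carbon at nitrogen path and -0.19 e on C3. That leaves the nitrogen end of the first molecule. The charge on N4 at the transition state of the tert-butoxy-bearing carbon at carbon path, -0.36 e, is more positive than that at the transition state of the tert-butoxy-bearing carbon at nitrogen path, -0.44 e. Does the charge on N4 at the transition state go along with the barrier?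

In this pair the lower barrier in electronic energy above the separated molecules at ωB97M-V/def2-TZVP//B3LYP-D3(BJ)/def2-SVP in the gas phase goes with the more negative charge on N4 at the transition state.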